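How high is the barrier of the step `CC(C)/[CH:2]=[S+:9]/[O-:5].c1cncc([C:3]#[CH:8])c1>>CC(C)[C@H:2]1[S:9][O:5][CH:8]=[C:3]1c1cccnc1`, and how far does it differ from one set of surroundings to the next?

The ring of atoms in which the bonds change has five members at the saddle point: C2, S9 and O5 from the sulfur partner, C8 and C3 from the alkyne. The sulfur partner, `CC(C)/[CH:2]=[S+:9]/[O-:5]`, offers a chain of three atoms. C2 carries a hydrogen and an isopropyl group and is double-bonded to S9. S9 bears the formal positive charge and is bonded to O5, which bears the formal negative charge. The alkyne, `[CH:8]#[C:3]c1cccnc1`, is a terminal one, attached to a pyridine ring at the position meta to the ring nitrogen. C3 is the alkyne carbon that bears the pyridine ring, and C8 is the alkyne carbon that bears a hydrogen.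

The chain ends are C2 and O5, and the product `CC(C)[C@H:2]1[S:9][O:5][CH:8]=[C:3]1c1cccnc1` shows how they pair with the alkyne carbons. C2-C3 forms, joining the carbon with the isopropyl group to the carbon with the pyridine ring. O5-C8 forms, joining the oxygen to the terminal carbon. Two new bonds close the chain and the alkyne into a drawn ring of five atoms, which runs C2, S9, O5, C8, C3 and back to C2. C2-S9 drops to a single bond, and C3-C8 drops from a triple to a double bond. The product is drawn with no formal charge on S9 or O5. S9 now links C2 to O5, C2 is a stereocentre with its isopropyl group and hydrogen, C3 carries the pyridine ring, and C8 carries its hydrogen.

Each number in a solvent rests on single points at the gas-phase geometries, in electronic energy at B3LYP-D3(BJ)/def2-SVP, and is set against the gas phase; the barrier is counted from the complex of the two partners; up to 0.5 kcal/mol counts as about the same. For this step the calculation finds a barrier of 17.7 kcal/mol in the gas phase. In acetonitrile the conductor-like model raises the barrier by 1.7 kcal/mol and SMD raises it by 1.2 kcal/mol. In toluene the conductor-like model raises the barrier by 0.9 kcal/mol and SMD raises it by 0.5 kcal/mol: the second counts as about the same as in the gas phase. Acetonitrile leaves the barrier 0.8 kcal/mol above where toluene leaves it, both in the conductor-like model. The charges are IAO charges. The labelled atoms are C2 and S9 and O5 of the sulfur partner and C3 and C8 of the alkyne: at them C2-C3 and O5-C8 form, C2-S9 drops to a single bond, and C3-C8 drops from a triple to a double bond. Signs aside, the labelled atoms bear 0.49 e less charge at the transition state than at the reactant end of the path. Of every 100 steps computed alike whose labelled atoms bear over 0.10 e less charge, signs aside, at the transition state, acetonitrile in the conductor-like model lowers the barrier in 31, leaves it about the same in 36 and raises it in 33: this step is one of the 33 with the higher barrier; in SMD acetonitrile raises this step's barrier. The def2-SVP basis is too small for the bonds of oxidised sulfur. B3LYP-D3(BJ)/def2-SVP puts this step's gas-phase barrier too low: on the same geometries ωB97M-V/def2-TZVP gives 26.5 kcal/mol.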